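Which bonds have to be made and broken, atom by atom, when these two molecules react: `CC[c:1]1o[cH:2][cH:5][cH:4]1.N#C[C:8]#[C:3]C#N>>CC[C@:1]12O[C@H:2]([CH:5]=[CH:4]1)[C:3](C#N)=[C:8]2C#N`?

As drawn, from left to right, this step is a Diels-Alder reaction with an alkyne as the dienophile.

Two bonds form, C1-C8 and C2-C3, and each joins one molecule to the other. No bond breaks in this step; the remaining changes are changes of order in bonds that stay.

Now the two molecules. The left-hand one is ethylfuran, a five-membered ring of one oxygen and four carbons. The oxygen is bonded to C1 and C2, and the ring runs from C1 through C4 and C5 to C2. C1 bears the ethyl group, while C2, C4 and C5 bear one hydrogen each. Written with localised bonds, the ring has double bonds at C1-C4 and C5-C2 and a single bond at C4-C5. This makes C1, C4, C5 and C2 the diene, with C1 and C2 as its ends. The right-hand molecule is dicyanoacetylene, with the triple bond C8-C3 at its centre. C8 and C3 each bear one cyano group and no hydrogen, and the two ends of the alkyne are identical as drawn.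

C1-C4 drops to a single bond, and C5-C2 drops to a single bond as well. C4-C5 rises to a double bond. C8-C3 drops to a double bond. At the saddle point the reacting atoms C1, C4, C5, C2, C3 and C8 form a ring of six atoms.

The product has a new six-membered carbon ring, bridged by the oxygen between C1 and C2. C1 now bears the ethyl group and no hydrogen, C2 keeps its hydrogen, and both are drawn as stereocentres.

B3LYP-D3(BJ)/def2-SVP for energies, geometries and harmonic frequencies alike, ideal gases at 298.15 K and 1 atm each; in this class two molecules meet at the saddle point, and barriers count from the separated molecules. A Gibbs free energy of activation adds to the electronic barrier the changes in zero-point energy, thermal enthalpy and, times minus the temperature, entropy. This reaction's barrier: 11.0 kcal/mol in electronic energy, 22.6 kcal/mol in free energy; the correction is +11.6 kcal/mol. The entropy term alone comes to +11.6 kcal/mol: at the saddle point two molecules move as one unit, and free motion has turned into vibration. 78 reactions counted for the class: a median correction of +12.2 kcal/mol, four in five between +11.3 kcal/mol and +12.6 kcal/mol; here it lies inside that range. For a further reaction of the class: its electronic barrier plus 12.2 kcal/mol, margin 0.9 kcal/mol: enough in at least four of five counted reactions. Here: 23.2 kcal/mol by the sum, 22.6 kcal/mol by the calculation: 0.6 kcal/mol apart, inside the margin.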